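`CC(=O)[C:5]#[N+:7][O-:6].CC(C)(C)[C:4]#[CH:1]`

Notes to self on this one, groups at the reacting atoms to start with. An acetyl group sits on C5 of `CC(=O)[C:5]#[N+:7][O-:6]`, where the C5-N7 triple bond runs on to O6, with the formal plus charge on N7 and the formal minus charge on O6. A tert-butyl group sits on C4 of the terminal alkyne `[CH:1]#[C:4]C(C)(C)C`, and C1, at the other end of the C1-C4 triple bond, carries one hydrogen. The whole step as drawn: `CC(=O)[C:5]#[N+:7][O-:6].CC(C)(C)[C:4]#[CH:1]>>CC(=O)[c:5]1[n:7][o:6][c:4](C(C)(C)C)[cH:1]1`. The step drawn here, read from left to right, is a 1,3-dipolar cycloaddition of a nitrile oxide to an alkyne. The product `CC(=O)[c:5]1[cH:1][c:4](C(C)(C)C)[o:6][n:7]1` is an isoxazole, a five-membered ring with oxygen and nitrogen as neighbours. Two bonds are new on this side: C5-C1 forms between the nitrile oxide carbon and the terminal alkyne carbon, and O6-C4 forms between the nitrile oxide oxygen and the alkyne carbon bearing the tert-butyl group. C1 lies between C5 and C4 in the ring, so the acetyl group and the tert-butyl group stand on ring carbons one atom apart, C5 bonded to N7 and C4 bonded to O6. Gone are the two triple bonds: C5-N7 drops to a double bond in a Kekulé drawing of the ring, and C1-C4 drops to a double bond as well. The formal charges of the left side are gone too, since the product carries none. All energies are electronic energies in the gas phase; the geometries come from B3LYP-D3(BJ)/def2-SVP and stay the same at both levels; by reaction energy is meant the difference between the separate, relaxed molecules of the two sides. This step's reaction energy is -80.4 kcal/mol at B3LYP/def2-SVP and -86.6 kcal/mol at B3LYP-D3(BJ)/def2-SVP, a shift of -6.2 kcal/mol. Among the 231 steps counted for this class, the same change of level shifts the reaction energy by -7.0 kcal/mol in the median, by -8.5 kcal/mol to -5.4 kcal/mol in eight of ten; this step, one of those counted, lies inside that span. As to a further step of the class, its reaction energy at B3LYP/def2-SVP less 7.0 kcal/mol stands for the one at B3LYP-D3(BJ)/def2-SVP, give or take 1.6 kcal/mol, as far as that span reaches from the median; the margin is on the shift between the two levels alone, not on how accurate either level is. For this step the rule yields -80.4 kcal/mol less 7.0 kcal/mol, that is -87.4 kcal/mol; at B3LYP-D3(BJ)/def2-SVP the calculation gives -86.6 kcal/mol; 0.8 kcal/mol apart, inside the margin.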